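What forms in the step `[F:6][C:3][F:7].COC(OC)[C:8]#[C:1]c1ccccc1>>COC(OC)[C:8]1=[C:1](c2ccccc2)[C@@:3]1([F:6])[F:7]`, and what can be said of its barrier for a next step of the same class?

The bonds to be made are C3-C8 and C3-C1, and no bond has to be broken outright: the triple bond C8-C1 drops to a double bond. The step drawn here, read from left to right, is an addition of a singlet carbene to an alkyne (a cyclopropene forms).

One reactant, `[F:6][C:3][F:7]`, is difluorocarbene. Its carbon C3 is bonded to two atoms only, F6 and F7, and carries neither a hydrogen nor a formal charge. The bonds F6-C3 and C3-F7 are drawn as single bonds on both sides of the arrow.

The other reactant, `COC(OC)[C:8]#[C:1]c1ccccc1`, is an internal alkyne, and its two triple-bonded carbons bear different groups. C1 carries a phenyl ring, six-membered and otherwise unsubstituted. C8 carries a saturated carbon, the acetal carbon, which bears two methoxy groups and one hydrogen. Neither C1 nor C8 has a hydrogen of its own.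

The acetal carbon, its two methoxy groups and the phenyl ring stand outside the bonds that change, and they appear in the product as drawn in the alkyne. Both new bonds end on the one carbene carbon, C3, which is thereby joined to each of the two alkyne carbons.

What is new in the product, `COC(OC)[C:8]1=[C:1](c2ccccc2)[C@@:3]1([F:6])[F:7]`, is a three-membered ring of C1, C3 and C8 that contains the double bond C8-C1, with C3 as its saturated corner, bearing both fluorine atoms.

On geometries from B3LYP-D3(BJ)/def2-SVP throughout: electronic energies in the gas phase, with barriers from the complex of the two partners. From the separated molecules this step's barrier at B3LYP-D3(BJ)/def2-SVP reads -1.5 kcal/mol: the minus sign means that the saddle point lies below them; they first bind to a complex 5.5 kcal/mol below them, and from that complex the barriers here are counted. Keep basis-set superposition in mind: with a double-zeta basis, partners that sit close use each other's basis functions, so the complex and the saddle point both come out a few kcal/mol too low relative to the separated molecules. This step's barrier is 4.0 kcal/mol at B3LYP-D3(BJ)/def2-SVP and 8.6 kcal/mol at ωB97M-V/def2-TZVP: it moves by +4.6 kcal/mol. Of its class 111 steps are computed alike: for them that move has a median of +3.5 kcal/mol, and eight of ten lie between +2.4 kcal/mol and +5.5 kcal/mol: this step lies inside that span. What to allow for on a next step of this class computed alike: 2.0 kcal/mol around the barrier at B3LYP-D3(BJ)/def2-SVP with the class's median added, as in eight of ten or more of these steps. On this step itself 4.0 kcal/mol with the median added gives 7.5 kcal/mol, 1.1 kcal/mol from the 8.6 kcal/mol at ωB97M-V/def2-TZVP: within that allowance; without the median added the miss is 4.6 kcal/mol; this step is one of the 111 steps counted.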